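In the azide `C=CC[N:8]=[N+:7]=[N-:4]` the allyl group sits on N8, N7 stands in the middle of the chain, and N4 is the bare terminal nitrogen. As drawn, N7 bears the formal positive charge and N4 the formal negative one. In the alkyne `FC[C:6]#[CH:9]` the fluoromethyl group sits on C6, while C9 carries a hydrogen. Two bonds must form between these molecules, and the alkyne can lie across the azide in two ways. On the substituted carbon at substituted nitrogen path, drawn as `C=CC[N:8]=[N+:7]=[N-:4].FC[C:6]#[CH:9]>>C=CC[n:8]1[n:7][n:4][cH:9][c:6]1CF`, N8-C6 and N4-C9 form. The product `C=CC[n:8]1[n:7][n:4][cH:9][c:6]1CF` has the fluoromethyl group on C6 beside the allyl-bearing N8, and C9 stands beside N4. On the substituted carbon at terminal nitrogen path, drawn as `C=CC[N:8]=[N+:7]=[N-:4].FC[C:6]#[CH:9]>>C=CC[n:8]1[n:7][n:4][c:6](CF)[cH:9]1`, N8-C9 and N4-C6 form. The product `C=CC[n:8]1[cH:9][c:6](CF)[n:4][n:7]1` has C6 beside N4, and C9 stands beside N8. Each product holds a ring of five atoms, with three nitrogens in a row.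

The forecaster reasoned that the fluoromethyl group would be weakly withdrawing and would leave the alkyne slightly poor in electrons. The azide should then act as the nucleophilic partner through N4, though here the forecaster was probably mistaken, since the nucleophilic end of an azide is the substituted nitrogen, N8. The forecaster judged that C6 would be the more electrophilic carbon and the natural partner for N4. The forecaster argued that the other orientation would bring two substituents onto adjacent positions of the partly formed ring and would raise the barrier. With C9 beside N8, that meeting of groups should be avoided. The forecaster expected that both effects would point the same way and that the substituted carbon at terminal nitrogen path would have the lower barrier.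

The setting, unless another is named: electronic energy, ωB97M-V/def2-TZVP//B3LYP-D3(BJ)/def2-SVP, the gas phase, with a barrier measured from the separated molecules. The blind forecast that the substituted carbon at terminal nitrogen path would have the lower barrier does not hold: the barrier in electronic energy above the separated molecules at ωB97M-V/def2-TZVP//B3LYP-D3(BJ)/def2-SVP in the gas phase on the substituted carbon at terminal nitrogen path, 17.0 kcal/mol, and that on the substituted carbon at substituted nitrogen path, 17.2 kcal/mol, are about the same.

The two saddle points come next. At the transition state of the substituted carbon at substituted nitrogen path, the reacting atoms form a ring of five atoms. In the optimised structure, N4-C9 at the transition state of the substituted carbon at substituted nitrogen path, 2.12 Å, is shorter than N8-C6, 2.21 Å. By bond order is meant the Wiberg bond order in the IAO basis, by charge the IAO charge, at B3LYP-D3(BJ)/def2-SVP. Read through the bond orders, at the transition state of the substituted carbon at substituted nitrogen path, N4-C9 and N8-C6 are about equally far along. The other orientation has its own pair of distances: N8-C9 at the transition state of the substituted carbon at terminal nitrogen path, 2.16 Å, is shorter than N4-C6, 2.23 Å. The bond orders there give a parallel statement: at the transition state of the substituted carbon at terminal nitrogen path, N8-C9 and N4-C6 are about equally far along. As for the position of the saddle points along their paths, the transition state is early in both paths.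

The charges on the atoms that bond set the two structures side by side, starting at the azide ends. The charge on N8 at the transition state of the substituted carbon at substituted nitrogen path, -0.22 e, is more negative than that at the transition state of the substituted carbon at terminal nitrogen path, -0.19 e. At the other end of the azide, the charge on N4 at the transition state of the substituted carbon at terminal nitrogen path, -0.18 e, is more negative than that at the transition state of the substituted carbon at substituted nitrogen path, -0.15 e. The alkyne carbons in one saddle point show C6 with a charge of -0.02 e at the transition state of the substituted carbon at substituted nitrogen path and C9 with a charge of -0.21 e. Those in the other show C6 with a charge of -0.07 e at the transition state of the substituted carbon at terminal nitrogen path and C9 with a charge of -0.18 e.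

For the two products, the reaction energy in electronic energy between the separate, relaxed molecules of the two sides at ωB97M-V/def2-TZVP//B3LYP-D3(BJ)/def2-SVP in the gas phase on the substituted carbon at terminal nitrogen path, -77.1 kcal/mol, and that on the substituted carbon at substituted nitrogen path, -77.3 kcal/mol, are about the same. Back at the saddle points, the computed gap can be stated directly: the barrier in electronic energy above the separated molecules at ωB97M-V/def2-TZVP//B3LYP-D3(BJ)/def2-SVP in the gas phase of the substituted carbon at substituted nitrogen path and that of the substituted carbon at terminal nitrogen path lie 0.2 kcal/mol apart, which counts as about the same. The substituted carbon at terminal nitrogen path and the substituted carbon at substituted nitrogen path lie too close to name a winner. One further pair of barriers comes from the functional used for the geometries. The barrier in electronic energy above the separated molecules at B3LYP-D3(BJ)/def2-SVP in the gas phase on the substituted carbon at terminal nitrogen path, 11.1 kcal/mol, and that on the substituted carbon at substituted nitrogen path, 11.1 kcal/mol, are about the same.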